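A benzene ring with a cyano group, a methylene group and a cyclic ester unit stand on or next to the reacting atoms in this drawing: `N#Cc1ccc([C@H]2C[C@@H:1]3[CH:6]=[CH:8][C@H:5]2[C:7](=O)[O:4]3)cc1>>O=[C:7]=[O:4].N#Cc1ccc([C@H]2C[CH:1]=[CH:6][CH:8]=[CH:5]2)cc1`.

The step drawn here, read from left to right, is a retro-Diels-Alder loss of carbon dioxide from the bicyclic adduct of a 2-pyrone and an alkene.

What is the skeleton of the reactant? It is a six-membered ring of carbon atoms spanned by a two-atom bridge. The ring consists, in turn, of C1, C6, C8, C5, a carbon carrying the aryl group, and a methylene carbon bonded to C1. C6 and C8 share a double bond, and each bears one hydrogen. The bridge is the cyclic ester unit: C7 carries a carbonyl oxygen and is bonded to C5 and to O4, and O4 is bonded to C1.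

What sits at the two bridgeheads? C1 bears one hydrogen, O4, C6 and the methylene carbon. C5 bears one hydrogen, C7, C8 and the carbon carrying the aryl group. That aryl group is a benzene ring with the cyano group para to its point of attachment. It is attached to a neighbour of C5 and to no labelled atom.

Which bonds change? Two bonds break: C5-C7 and C1-O4. The other four bonds between labelled atoms change in order. C5-C8 rises to a double bond, and C6-C1 rises to a double bond. C8-C6 drops to a single bond. O4-C7 rises to a double bond.

What is new in the products? The six-membered carbon ring now holds two double bonds, and C1 and C5 each bear one hydrogen and two ring neighbours. The bridge has left as carbon dioxide, in which C7 bears its two oxygens.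

In this class one molecule passes through the saddle point; level, geometries and harmonic frequencies: B3LYP-D3(BJ)/def2-SVP, gas phase; both barriers count from the reactant at its lowest located minimum.

Added here is the change in zero-point energy, the energy that a molecule's vibrations keep even at absolute zero.

The barrier goes from 32.0 kcal/mol in electronic energy to 29.4 kcal/mol with zero-point energy: by -2.6 kcal/mol.

Over 59 counted reactions of the class: a median of -2.7 kcal/mol, -2.8 kcal/mol to -2.5 kcal/mol for four in five.

Among these reactions a correction of -2.7 kcal/mol brought the electronic barrier to the one with zero-point energy, within a margin of 0.2 kcal/mol, in at least four cases in five.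

32.0 kcal/mol less 2.7 kcal/mol leaves 29.3 kcal/mol; computed: 29.4 kcal/mol; the gap, 0.1 kcal/mol, lies inside the margin. This step's electronic barrier is better taken from ωB97M-V/def2-TZVP, which on the same geometries gives 39.3 kcal/mol.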